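`CC(=O)[C@@:4]1(C(F)(F)F)[CH2:9][C:6](=O)[O:8]1`

Two groups sit on C4 in the drawn reaction, `CC(=O)[C@@:4]1(C(F)(F)F)[CH2:9][C:6](=O)[O:8]1>>CC(=O)[C:4](C(F)(F)F)=[O:8].O=[C:6]=[CH2:9]`: a trifluoromethyl group and an acetyl group. The step drawn here, read from left to right, is a [2+2] cycloreversion of a beta-lactone to a ketene and a carbonyl compound.

The left side is one molecule, `CC(=O)[C@@:4]1(C(F)(F)F)[CH2:9][C:6](=O)[O:8]1`, with a four-membered ring of C4, C9, C6 and O8. C4 is bonded to O8 and C9 in the ring, and it is drawn as a stereocentre. C9 is a methylene carbon with two hydrogens, lying between C4 and C6. C6 is the ring's carbonyl carbon, bonded to O8 and carrying its own oxygen outside the ring.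

The right side is two separate molecules. One is the carbonyl compound `CC(=O)[C:4](C(F)(F)F)=[O:8]`, a chain of two adjacent carbonyl groups with a methyl group at one end and the trifluoromethyl group at the other. The other is the ketene `O=[C:6]=[CH2:9]`, a methylene end joined to C6.

C4-C9 breaks. O8-C6 breaks as well. C4-O8 rises to a double bond, and C4 now has three neighbours: O8, the acetyl carbon and the trifluoromethyl carbon. The stereocentre of the drawing is gone. C9-C6 rises to a double bond.

One set of geometries, optimised at B3LYP-D3(BJ)/def2-SVP, serves both levels; reaction energies are differences between the separate, relaxed molecules of the two sides; electronic energies in the gas phase are used throughout. For this step the calculation gives a reaction energy of 36.5 kcal/mol at B3LYP-D3(BJ)/def2-SVP and of 29.8 kcal/mol at B3LYP-D3(BJ)/def2-TZVP, a shift of -6.7 kcal/mol. In this class, with 167 steps counted, the shift has its median at -5.9 kcal/mol; -7.3 kcal/mol to -5.4 kcal/mol holds eight of ten; this step, one of those counted, lies inside that span. Given a further step of the class, take 5.9 kcal/mol off its reaction energy at B3LYP-D3(BJ)/def2-SVP to estimate the one at B3LYP-D3(BJ)/def2-TZVP, usually to within 1.4 kcal/mol, as far as that span reaches from the median; it is the shift's spread that the margin measures: how near either level comes to the true value is another matter. For this step the rule yields 36.5 kcal/mol less 5.9 kcal/mol, that is 30.6 kcal/mol; at B3LYP-D3(BJ)/def2-TZVP the calculation gives 29.8 kcal/mol; the two values lie 0.8 kcal/mol apart, inside the margin.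

How often such an estimate holds was counted on some computed cases of the class; for further cases it may hold less often.

For steps of this kind the more reliable ωB97M-V/def2-TZVP puts the reaction energy about 7 kcal/mol higher than B3LYP-D3(BJ)/def2-TZVP does, which would make it about +37 kcal/mol for this step.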